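I start from the drawing: `C[c:5]1o[c:6](C)[cH:1][cH:9]1.C/[N:2]=[CH:7]/c1ccoc1>>C[C@:5]12O[C@:6](C)([CH:1]=[CH:9]1)[N:2](C)[C@H:7]2c1ccoc1`. C5 and C6 each carry a methyl group, and both are bonded to the ring oxygen. C5 is bonded to C9 and C6 to C1, and C1 and C9 each carry one hydrogen. In the partner, N2 carries a methyl group. C7 carries one hydrogen and a second furan ring. C7-N2 is drawn double. Two bonds form: C5-C7 and C6-N2. C7-N2 drops to a single bond. C9-C1 rises to a double bond. The transition state has a ring of six reacting atoms, and its shape is exo. As drawn, from left to right, this step is a hetero-Diels-Alder reaction of a diene with a heterodienophile.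

How high is the barrier? Which kind of energy do I quote? From where do I count? I fix my convention now: the setting, unless another is named: electronic energy, ωB97M-V/def2-TZVP//B3LYP-D3(BJ)/def2-SVP, the gas phase, with a barrier measured from the separated molecules. For this saddle point I write down a 27.3 kcal/mol barrier in electronic energy above the separated molecules at ωB97M-V/def2-TZVP//B3LYP-D3(BJ)/def2-SVP in the gas phase.

I go through the kinds of energy one at a time. Next I record a 28.5 kcal/mol barrier in electronic energy with zero-point energy above the separated molecules at ωB97M-V/def2-TZVP//B3LYP-D3(BJ)/def2-SVP in the gas phase. Then enthalpy. The calculation has a 27.7 kcal/mol barrier in enthalpy above the separated molecules at ωB97M-V/def2-TZVP//B3LYP-D3(BJ)/def2-SVP in the gas phase. Now free energy. I note a 42.3 kcal/mol barrier in free energy (harmonic, 1 atm) above the separated molecules at ωB97M-V/def2-TZVP//B3LYP-D3(BJ)/def2-SVP in the gas phase.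

The low modes are my next concern. The treatment after Grimme places the entropy of each vibration between that of a harmonic oscillator and that of a free rotor, closer to the rotor the softer the vibration, while zero-point energy and enthalpy stay harmonic. With it I have a 42.8 kcal/mol barrier in free energy (low modes after Grimme, 1 atm) above the separated molecules at ωB97M-V/def2-TZVP//B3LYP-D3(BJ)/def2-SVP in the gas phase.

The standard state remains. I take the harmonic case again and write a 40.4 kcal/mol barrier in free energy (harmonic, 1 M) above the separated molecules at ωB97M-V/def2-TZVP//B3LYP-D3(BJ)/def2-SVP in the gas phase. The Grimme case comes to a 40.9 kcal/mol barrier in free energy (low modes after Grimme, 1 M) above the separated molecules at ωB97M-V/def2-TZVP//B3LYP-D3(BJ)/def2-SVP in the gas phase.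

Now the zero. Everything so far counts from the separated molecules. The other count comes to a 32.6 kcal/mol barrier in electronic energy above the complex of the two partners at ωB97M-V/def2-TZVP//B3LYP-D3(BJ)/def2-SVP in the gas phase. The free-energy count from the complex comes to a 35.3 kcal/mol barrier in free energy (low modes after Grimme, 1 M) above the complex of the two partners at ωB97M-V/def2-TZVP//B3LYP-D3(BJ)/def2-SVP in the gas phase.

How far apart do the two zeros lie? Counted from the complex of the two partners the barrier in electronic energy at B3LYP-D3(BJ)/def2-SVP in the gas phase is 7.3 kcal/mol higher than counted from the separated molecules. The depth of the complex is no sharp number here: in a double-zeta basis close partners borrow each other's basis functions, and that lowers both the complex and the transition state by a few kcal/mol against the separated molecules.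

Where does the step lead? I note a 10.0 kcal/mol reaction energy in electronic energy between the minima at the two ends of the path at B3LYP-D3(BJ)/def2-SVP in the gas phase. I close with a 2.5 kcal/mol reaction energy in electronic energy between the minima at the two ends of the path at ωB97M-V/def2-TZVP//B3LYP-D3(BJ)/def2-SVP in the gas phase.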